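`COC(=O)C[N:2]=[N+:4]=[N-:5].CCC[CH:1]=[CH2:9]`

Let us start with the drawing, before any number. Take the azide first. N2 carries a methylene group, and that methylene group is joined to the carbonyl carbon of a methyl ester. N4 stands in the middle of the nitrogen chain, and N5 is its end, with nothing else attached. Now the alkene. C1 carries a propyl chain and one hydrogen, while C9 is a bare methylene end. So which atoms meet which? Here is the step as drawn: `COC(=O)C[N:2]=[N+:4]=[N-:5].CCC[CH:1]=[CH2:9]>>CCC[C@H:1]1[N:5]=[N:4][N:2](CC(=O)OC)[CH2:9]1`.

As drawn, from left to right, this step is a 1,3-dipolar cycloaddition of an azide to an alkene. Read the labels and you see two bonds form: N2-C9 and N5-C1. So the nitrogen bearing the ester arm ends up on the methylene end, and the terminal nitrogen on the carbon with the propyl chain. C9-C1 drops to a single bond, and N2-N4 drops to a single bond. Count around the product and you get a five-membered ring of three nitrogens and two carbons.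

Where do the numbers come from? The saddle point and the minima on both sides were optimised at B3LYP-D3(BJ)/def2-SVP in the gas phase, and every other level you meet today is a single point on those geometries. That leaves some open questions for you. How high is the saddle point above the two molecules? How far does that number differ from one level to the next? And what of the reaction energy?

Unless the sentence names something else, read every energy as electronic energy at B3LYP-D3(BJ)/def2-SVP in the gas phase and every barrier as measured from the separated molecules.

Start with the level of the geometries. The calculation finds a 12.6 kcal/mol barrier at B3LYP-D3(BJ)/def2-SVP in the gas phase, in electronic energy, above the separated molecules. For the whole step it has a -31.7 kcal/mol reaction energy at B3LYP-D3(BJ)/def2-SVP in the gas phase, in electronic energy, between the separate, relaxed molecules of the two sides.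

Now change the basis set alone. This time you get a 16.7 kcal/mol barrier at B3LYP-D3(BJ)/def2-TZVP//B3LYP-D3(BJ)/def2-SVP in the gas phase, in electronic energy, above the separated molecules. And the reaction energy? The step now comes with a -24.6 kcal/mol reaction energy at B3LYP-D3(BJ)/def2-TZVP//B3LYP-D3(BJ)/def2-SVP in the gas phase, in electronic energy, between the separate, relaxed molecules of the two sides. What is the shift in the barrier, then? In electronic energy in the gas phase, the change from B3LYP-D3(BJ)/def2-SVP to B3LYP-D3(BJ)/def2-TZVP//B3LYP-D3(BJ)/def2-SVP raises the barrier, counted from the separated molecules, by 4.1 kcal/mol.

Last, go back to the first basis set and take another functional. Here you have a 16.8 kcal/mol barrier at ωB97X-D/def2-SVP//B3LYP-D3(BJ)/def2-SVP in the gas phase, in electronic energy, above the separated molecules. What of the reaction energy? The step carries a -38.3 kcal/mol reaction energy at ωB97X-D/def2-SVP//B3LYP-D3(BJ)/def2-SVP in the gas phase, in electronic energy, between the separate, relaxed molecules of the two sides. And the shift against the level of the geometries? In electronic energy in the gas phase, the change from B3LYP-D3(BJ)/def2-SVP to ωB97X-D/def2-SVP//B3LYP-D3(BJ)/def2-SVP raises the barrier, counted from the separated molecules, by 4.2 kcal/mol.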